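`CC(C)/[C:2](C)=[S+:3]/[O-:8].COC(=O)[CH:5]=[CH2:7]`

C2 carries a methyl group and an isopropyl group. It is double-bonded to S3, and S3 holds O8, with a formal plus on sulfur and a formal minus on oxygen. In the partner, C5 carries the ester group and C7 is a methylene end. The step as drawn is `CC(C)/[C:2](C)=[S+:3]/[O-:8].COC(=O)[CH:5]=[CH2:7]>>COC(=O)[C@H:5]1[C@@:2](C)(C(C)C)[S:3][O:8][CH2:7]1`. The step drawn here, read from left to right, is a 1,3-dipolar cycloaddition of a sulfine (a thiocarbonyl oxide) to an alkene.

I read the changes off the drawing. C2-C5 forms. O8-C7 forms. C2-S3 drops to a single bond, and C5-C7 drops to a single bond. The product has a five-membered ring of C2, S3, O8, C7 and C5. At the transition state the reacting atoms form a ring of five atoms, the approach is endo, and the ester carbonyl group is s-cis to the reacting C5-C7 double bond.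

The saddle point and the minima on both sides were optimised at B3LYP-D3(BJ)/def2-SVP. Every other level here is a single point on those structures. Two questions are open. How high is this saddle point at each level? How far does each number stand from the one at the geometry's own level?

Unless something else is named, an energy here is an electronic energy at B3LYP-D3(BJ)/def2-SVP in the gas phase, and a barrier is counted from the separated molecules. I start from a barrier of 7.1 kcal/mol in electronic energy above the separated molecules at B3LYP-D3(BJ)/def2-SVP in the gas phase. I take the next functional name and get a barrier of 6.7 kcal/mol in electronic energy above the separated molecules at PBE0-D3(BJ)/def2-SVP//B3LYP-D3(BJ)/def2-SVP in the gas phase. I keep that name, change the basis set and arrive at a barrier of 16.4 kcal/mol in electronic energy above the separated molecules at PBE0-D3(BJ)/def2-TZVP//B3LYP-D3(BJ)/def2-SVP in the gas phase. The next name brings a barrier of 12.2 kcal/mol in electronic energy above the separated molecules at ωB97X-D/def2-SVP//B3LYP-D3(BJ)/def2-SVP in the gas phase. Its other basis set brings a barrier of 22.6 kcal/mol in electronic energy above the separated molecules at ωB97X-D/def2-TZVP//B3LYP-D3(BJ)/def2-SVP in the gas phase. The final name comes with one basis set, and there the calculation has a barrier of 18.0 kcal/mol in electronic energy above the separated molecules at M06-2X/def2-TZVP//B3LYP-D3(BJ)/def2-SVP in the gas phase.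

Now the other end of the step, the closed ring. I begin again at the geometry's own level, with a reaction energy in electronic energy between the separate, relaxed molecules of the two sides at B3LYP-D3(BJ)/def2-SVP in the gas phase that comes to -35.9 kcal/mol. Next I write down a reaction energy in electronic energy between the separate, relaxed molecules of the two sides at PBE0-D3(BJ)/def2-SVP//B3LYP-D3(BJ)/def2-SVP in the gas phase that comes to -42.9 kcal/mol. Then comes a reaction energy in electronic energy between the separate, relaxed molecules of the two sides at PBE0-D3(BJ)/def2-TZVP//B3LYP-D3(BJ)/def2-SVP in the gas phase that comes to -25.8 kcal/mol. The following name opens with a reaction energy in electronic energy between the separate, relaxed molecules of the two sides at ωB97X-D/def2-SVP//B3LYP-D3(BJ)/def2-SVP in the gas phase that comes to -41.5 kcal/mol. Its partner entry is a reaction energy in electronic energy between the separate, relaxed molecules of the two sides at ωB97X-D/def2-TZVP//B3LYP-D3(BJ)/def2-SVP in the gas phase that comes to -23.3 kcal/mol. I close this round with a reaction energy in electronic energy between the separate, relaxed molecules of the two sides at M06-2X/def2-TZVP//B3LYP-D3(BJ)/def2-SVP in the gas phase that comes to -28.7 kcal/mol.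

Back to the barrier. What separates each level from the geometry's own? I keep the same order. In electronic energy in the gas phase, the change from B3LYP-D3(BJ)/def2-SVP to PBE0-D3(BJ)/def2-SVP//B3LYP-D3(BJ)/def2-SVP moves the barrier, counted from the separated molecules, by 0.3 kcal/mol, which counts as about the same. Then the other basis set: in electronic energy in the gas phase, the change from B3LYP-D3(BJ)/def2-SVP to PBE0-D3(BJ)/def2-TZVP//B3LYP-D3(BJ)/def2-SVP raises the barrier, counted from the separated molecules, by 9.3 kcal/mol. On to the next name: in electronic energy in the gas phase, the change from B3LYP-D3(BJ)/def2-SVP to ωB97X-D/def2-SVP//B3LYP-D3(BJ)/def2-SVP raises the barrier, counted from the separated molecules, by 5.1 kcal/mol. With its other basis set, in electronic energy in the gas phase, the change from B3LYP-D3(BJ)/def2-SVP to ωB97X-D/def2-TZVP//B3LYP-D3(BJ)/def2-SVP raises the barrier, counted from the separated molecules, by 15.5 kcal/mol. One level remains: in electronic energy in the gas phase, the change from B3LYP-D3(BJ)/def2-SVP to M06-2X/def2-TZVP//B3LYP-D3(BJ)/def2-SVP raises the barrier, counted from the separated molecules, by 10.9 kcal/mol.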